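The reaction as drawn for the 4-acetylphenyl member is `CC(=O)c1ccc(/[C:6](=[CH:1]/[CH:5]=[CH2:2])[CH:3]=[CH2:9])cc1>>CC(=O)c1ccc([C:6]2=[CH:3][CH2:9][CH2:2][CH:5]=[CH:1]2)cc1`. The 2-furyl member starts from `[CH2:2]=[CH:5]/[CH:1]=[C:6](\[CH:3]=[CH2:9])c1ccco1` and closes the same way. Both chains run C2, C5, C1, C6, C3, C9, with C2-C5, C1-C6 and C3-C9 drawn as double bonds. The two chain ends are methylene carbons and carry no aryl group. The group that differs stands on C6, an inner carbon of the chain.

Which bonds change? C2-C9 forms and a ring closes. C2-C5, C1-C6 and C3-C9 drop to single bonds, while C5-C1 and C6-C3 rise to double bonds. C6 forms no new bond and exchanges one double-bond partner, C1, for another, C3.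

Where does that put the group? C3 stands between C6 and C9, and C1 and C5 stand between C6 and C2. The group is thus on neither atom of the new bond and next to neither of them.

What should such a group do to the barrier? The forecaster reasoned that the closing bond lies far from the group. It judged that conjugation would carry the comparison. It expected the carbon bearing the group to stay doubly bonded, so the aryl ring would neither gain nor lose much conjugation on the way. The forecaster argued that the 2-furyl group should stabilise the reactant a little more and that this should cost it slightly at the transition state. The 4-acetylphenyl group should have less to lose and should benefit marginally during closure. Both barriers were expected to come out about the same, with the 4-acetylphenyl member a fraction lower.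

What follows is electronic energy at ωB97M-V/def2-TZVP on geometries from B3LYP-D3(BJ)/def2-SVP in the gas phase, with each barrier counted from the reactant at its lowest located minimum, wherever nothing else is named. The blind forecast that the two barriers would come out about the same does not hold: the barrier in electronic energy above the reactant at its lowest located minimum at ωB97M-V/def2-TZVP//B3LYP-D3(BJ)/def2-SVP in the gas phase for the 4-acetylphenyl member, 29.2 kcal/mol, is higher than that for the 2-furyl member, 28.1 kcal/mol. On the size of the gap, the blind forecast of 0.5 kcal/mol for the gap between the two barriers in electronic energy above the reactant at its lowest located minimum at ωB97M-V/def2-TZVP//B3LYP-D3(BJ)/def2-SVP in the gas phase came out 0.6 kcal/mol too small. Read from one member to the other, the barrier in electronic energy above the reactant at its lowest located minimum at ωB97M-V/def2-TZVP//B3LYP-D3(BJ)/def2-SVP in the gas phase of the 2-furyl member lies 1.1 kcal/mol below that of the 4-acetylphenyl member.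

What does each transition state look like? The bond orders are of Wiberg's kind, in the IAO basis and the charges are IAO charges, at B3LYP-D3(BJ)/def2-SVP. The bond to ask about is C2-C9, the one that forms, along with its two end carbons. The two members are about the same in the C2-C9 distance, the charge on C2 and the charge on C9, all at the transition state.

Where along the path does each saddle point stand? The transition state of the 4-acetylphenyl member is central, and the transition state of the 2-furyl member is early.

Where does the step end? Both members end in a ring with the aryl group on C6, now doubly bonded to C3, as in `C1=CC(c2ccco2)=CCC1` for the 2-furyl member. The reaction energy in electronic energy between the reactant and the product, each at its lowest located minimum at ωB97M-V/def2-TZVP//B3LYP-D3(BJ)/def2-SVP in the gas phase for the 4-acetylphenyl member, -21.0 kcal/mol, and that for the 2-furyl member, -21.9 kcal/mol, are about the same.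

And the barriers at the method used for the geometries? The barrier in electronic energy above the reactant at its lowest located minimum at B3LYP-D3(BJ)/def2-SVP in the gas phase for the 4-acetylphenyl member, 26.6 kcal/mol, and that for the 2-furyl member, 25.9 kcal/mol, are about the same.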